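In `Clc1ccc([CH:7]=[N+:2]=[N-:8])cc1` the diazo carbon C7 carries a hydrogen and a para-chlorophenyl ring; N2 stands next to it, with the terminal nitrogen N8 beyond. In `C[C:1]#[C:6]c1ccoc1` the alkyne carbon C1 carries a methyl group and the alkyne carbon C6 carries a furyl ring. The product is `C[C:1]1=[C:6](c2ccoc2)[N:8]=[N:2][C@@H:7]1c1ccc(Cl)cc1`. The step drawn here, read from left to right, is a 1,3-dipolar cycloaddition of a diazo compound to an alkyne. Bonds C7-C1 and N8-C6 form, C7-N2 drops to a single bond, and C1-C6 drops to a double bond. The new ring holds five atoms: C7, C1, C6, N8 and N2.

The aryl group on C7 was thought to delocalize the carbanion-like character of the dipole and to lower its reactivity. The forecaster judged the alkyne a weak electrophile with no activating acceptor on either end. The aryl group on C7 and the internal alkyne should impede the approach at both ends. The forecaster concluded that the barrier would be typical of an unactivated dipole meeting an internal alkyne. The forecaster reasoned that two sigma bonds would be gained for one carbon-nitrogen pi bond and one carbon-carbon pi bond. The new ring should keep a nitrogen-nitrogen double bond and a carbon-carbon double bond in conjugation with the furyl group. The aryl group would lose its conjugation with the dipole, yet the forecaster thought the product stable and the step strongly exothermic.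

How high is the climb to the saddle point, where the reacting atoms form a ring of five atoms? The setting, unless another is named: electronic energy, ωB97M-V/def2-TZVP//B3LYP-D3(BJ)/def2-SVP, the gas phase, with a barrier measured from the separated molecules. The calculation finds a barrier of 18.5 kcal/mol above the separated molecules, in electronic energy at ωB97M-V/def2-TZVP//B3LYP-D3(BJ)/def2-SVP in the gas phase. As to the height of the climb, the blind forecast of 21.0 kcal/mol for the barrier in electronic energy above the separated molecules at ωB97M-V/def2-TZVP//B3LYP-D3(BJ)/def2-SVP in the gas phase proved 2.5 kcal/mol too high.

That figure is a bare electronic energy, and the other kinds of energy can now be taken one at a time. Next comes a barrier of 19.5 kcal/mol above the separated molecules, in electronic energy with zero-point energy at ωB97M-V/def2-TZVP//B3LYP-D3(BJ)/def2-SVP in the gas phase. Enthalpy brings a barrier of 19.1 kcal/mol above the separated molecules, in enthalpy at ωB97M-V/def2-TZVP//B3LYP-D3(BJ)/def2-SVP in the gas phase. With free energy the saddle point stands at a barrier of 32.3 kcal/mol above the separated molecules, in free energy (harmonic, 1 atm) at ωB97M-V/def2-TZVP//B3LYP-D3(BJ)/def2-SVP in the gas phase.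

The standard state of a free energy for dissolved species is the reference concentration at which every species is counted. On that footing the low modes after Grimme yield a barrier of 31.7 kcal/mol above the separated molecules, in free energy (low modes after Grimme, 1 M) at ωB97M-V/def2-TZVP//B3LYP-D3(BJ)/def2-SVP in the gas phase.

The functional and the basis set are the next things to vary. Level after level on the same structures (the saddle point and the minima on both sides, from B3LYP-D3(BJ)/def2-SVP), the barrier in electronic energy above the separated molecules in the gas phase reads 15.0 kcal/mol at B3LYP-D3(BJ)/def2-SVP, 21.0 kcal/mol at M06-2X/def2-TZVP, 18.9 kcal/mol at ωB97X-D/6-311+G(d,p), 21.2 kcal/mol at ωB97X-D/def2-TZVP and 18.5 kcal/mol at ωB97M-V/def2-TZVP.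

Two continuum models of solvent come last. Going from the gas phase to a conductor-like polarizable continuum model of acetonitrile at B3LYP-D3(BJ)/def2-SVP, in electronic energy, raises the barrier, counted from the separated molecules, by 1.7 kcal/mol. Going from the gas phase to a conductor-like polarizable continuum model of toluene at B3LYP-D3(BJ)/def2-SVP, in electronic energy, moves the barrier, counted from the separated molecules, by 1.0 kcal/mol: the two values count as about the same.

The path leads on to the ring. The step shows a -47.5 kcal/mol reaction energy between the minima at the two ends of the path, in electronic energy at ωB97M-V/def2-TZVP//B3LYP-D3(BJ)/def2-SVP in the gas phase. The two sides show a -53.0 kcal/mol reaction energy between the separate, relaxed molecules of the two sides, in electronic energy at ωB97M-V/def2-TZVP//B3LYP-D3(BJ)/def2-SVP in the gas phase. For the overall balance, the blind forecast of -38.0 kcal/mol for the reaction energy in electronic energy between the separate, relaxed molecules of the two sides at ωB97M-V/def2-TZVP//B3LYP-D3(BJ)/def2-SVP in the gas phase proved 15.0 kcal/mol too high.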